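Read as drawn, `[CH:2]#[N+:7][CH2-:1].CC(C)(C)C[C:9]#[CH:4]>>CC(C)(C)C[C:9]1=[CH:4][CH:2]=[N:7][CH2:1]1` carries hydrogen alone on three of the four carbons that take new bonds, and an alkyl group on the fourth, C9. As drawn, from left to right, this step is a 1,3-dipolar cycloaddition of a nitrile ylide to an alkyne. The ylide is a chain of three heavy atoms: C2, with one hydrogen, is triply bonded to N7, which has a formal positive charge, and N7 is singly bonded to C1, a methylene carbon with a formal negative charge. The alkyne is terminal: C4 bears one hydrogen, and C9 bears a methylene group that leads on to a tert-butyl group. Two bonds form: C2-C4 and C1-C9. C4-C9 drops to a double bond, and the carbon-nitrogen triple bond of the ylide becomes a double bond. The product is an uncharged five-membered ring, with C1 now a ring methylene between N7 and C9. On geometries from B3LYP-D3(BJ)/def2-SVP throughout: electronic energies in the gas phase, with barriers from the separated molecules. Between M06-2X/def2-TZVP and ωB97M-V/def2-TZVP this step's barrier moves by -0.5 kcal/mol: from 10.9 kcal/mol to 10.4 kcal/mol. Over 143 steps of the class, computed alike, that change has a median of -0.4 kcal/mol; its middle eight tenths run from -0.7 kcal/mol to 0.0 kcal/mol: this step lies inside that span. In the median the class hardly moves, by -0.4 kcal/mol: what matters is the allowance; for a next step computed alike expect the barrier at ωB97M-V/def2-TZVP within 0.4 kcal/mol of its barrier at M06-2X/def2-TZVP plus the class's median: it held in eight of ten or more of these steps. With nothing added this step's barriers at M06-2X/def2-TZVP and at ωB97M-V/def2-TZVP lie 0.5 kcal/mol apart; once the median is added the distance is 0.1 kcal/mol (the sum: 10.5 kcal/mol): within the allowance. The 143 steps counted do not include this step.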